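Let us start with what is drawn on the board. The first molecule, `CC[N+:3](=[CH2:6])[O-:8]`, has an ethyl group on N3, a bare methylene at C6 and the formally negative O8 on the formally positive nitrogen. The second molecule, `N#C[C:5](C#N)=[CH2:4]`, carries both cyano groups on C5 and leaves C4 as a plain methylene end. In the product `CC[N:3]1[CH2:6][C:5](C#N)(C#N)[CH2:4][O:8]1` we see a saturated ring of five atoms. C6-C5 forms and O8-C4 forms, and the reacting atoms make a ring of five atoms at the transition state.

What would someone say who sees the structures alone? The forecaster reasoned that the two cyano groups would take up negative charge building on C5. It reasoned that the first molecule would give electrons and the second would take them, so that the orbital gap would be small. The forecaster thought that nothing would get in the way at C6, O8 or C4. The climb was therefore expected to be an easy one for an addition of this type, though still a positive one. For the reaction energy the forecaster argued that two pi bonds would be traded for two sigma bonds, and it expected a clear release of energy.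

Now we need a convention for our energies: barriers are counted from the separated molecules; unless something else is named they are given in electronic energy, in the gas phase, at ωB97M-V/def2-TZVP//B3LYP-D3(BJ)/def2-SVP. For this saddle point we then write down a barrier of -1.8 kcal/mol in electronic energy above the separated molecules at ωB97M-V/def2-TZVP//B3LYP-D3(BJ)/def2-SVP in the gas phase. On the height of the climb, the blind forecast of 9.0 kcal/mol for the barrier in electronic energy above the separated molecules at ωB97M-V/def2-TZVP//B3LYP-D3(BJ)/def2-SVP in the gas phase lies 10.8 kcal/mol over the calculated value. The product side comes out with a -31.8 kcal/mol reaction energy in electronic energy between the separate, relaxed molecules of the two sides at ωB97M-V/def2-TZVP//B3LYP-D3(BJ)/def2-SVP in the gas phase. The blind forecast of -31.0 kcal/mol for the reaction energy in electronic energy between the separate, relaxed molecules of the two sides at ωB97M-V/def2-TZVP//B3LYP-D3(BJ)/def2-SVP in the gas phase lies 0.8 kcal/mol over the calculated value and counts as a hit.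

From where else can we count? The two partners form a complex on the way in, and from that starting point the same saddle point has a barrier of 7.3 kcal/mol in electronic energy above the complex of the two partners at ωB97M-V/def2-TZVP//B3LYP-D3(BJ)/def2-SVP in the gas phase. At the geometry's own level, counted from the complex of the two partners the barrier in electronic energy at B3LYP-D3(BJ)/def2-SVP in the gas phase is 11.7 kcal/mol higher than counted from the separated molecules. The depth of the complex is no sharp number here: in a double-zeta basis close partners borrow each other's basis functions, and that lowers both the complex and the transition state by a few kcal/mol against the separated molecules.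

Next we keep the geometries and change the level. Side by side, on the geometries optimised at B3LYP-D3(BJ)/def2-SVP, the saddle point's and those of the minima on both sides, the barrier in electronic energy above the separated molecules in the gas phase comes to -4.3 kcal/mol at B3LYP-D3(BJ)/def2-SVP, -4.8 kcal/mol at B3LYP-D3(BJ)/6-31G(d), -3.8 kcal/mol at PBE0-D3(BJ)/def2-TZVP, -1.1 kcal/mol at ωB97X-D/6-311+G(d,p) and -1.8 kcal/mol at ωB97M-V/def2-TZVP. Against the geometry's own level we note each shift in turn: going from B3LYP-D3(BJ)/def2-SVP to B3LYP-D3(BJ)/6-31G(d)//B3LYP-D3(BJ)/def2-SVP, in electronic energy in the gas phase, moves the barrier, counted from the separated molecules, by 0.5 kcal/mol, which counts as about the same. Likewise, going from B3LYP-D3(BJ)/def2-SVP to PBE0-D3(BJ)/def2-TZVP//B3LYP-D3(BJ)/def2-SVP, in electronic energy in the gas phase, moves the barrier, counted from the separated molecules, by 0.6 kcal/mol, which counts as about the same. And for the remaining shift on our board, going from B3LYP-D3(BJ)/def2-SVP to ωB97X-D/6-311+G(d,p)//B3LYP-D3(BJ)/def2-SVP, in electronic energy in the gas phase, raises the barrier, counted from the separated molecules, by 3.3 kcal/mol.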